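How much does the barrier of this step depend on the level of theory, in `CC[C:1](C)=[N+:5]=[N-:6].C[C:7]#[C:8]c1ccccn1>>CC[C@:1]1(C)[N:5]=[N:6][C:8](c2ccccn2)=[C:7]1C`?

Start with the bonds. C1-C7 and N6-C8 have to form, and these two new bonds close the five-membered ring of the product, made up of C1, N5, N6, C8 and C7. Nothing drawn is broken outright. C1-N5 drops to a single bond, and C7-C8 drops from a triple to a double bond. C1 carries an ethyl and a methyl group and keeps both; C7 carries a methyl group, and C8 the pyridine ring.

As drawn, from left to right, this step is a 1,3-dipolar cycloaddition of a diazo compound to an alkyne.

At the saddle point the reacting atoms form a ring of five atoms. That structure and the minima on both sides were optimised at B3LYP-D3(BJ)/def2-SVP, and every other level here is a single point on those structures. Two questions are open. What happens to the barrier when the energy is taken at another level? And how high is the barrier at each level?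

Unless something else is named, barriers are counted from the separated molecules and given in electronic energy, in the gas phase, at B3LYP-D3(BJ)/def2-SVP.

One level differs from the geometry's own in its basis set and in the dispersion term. For that level, going from B3LYP-D3(BJ)/def2-SVP to B3LYP/6-31G(d)//B3LYP-D3(BJ)/def2-SVP, in electronic energy in the gas phase, raises the barrier, counted from the separated molecules, by 8.7 kcal/mol. The dispersion term comes next. At B3LYP-D3(BJ)/def2-SVP, in electronic energy, the D3(BJ) dispersion term lowers the barrier, counted from the separated molecules, by 9.7 kcal/mol. With the basis set of the geometry's own level kept, two other functionals remain. For the first of them, going from B3LYP-D3(BJ)/def2-SVP to PBE0-D3(BJ)/def2-SVP//B3LYP-D3(BJ)/def2-SVP, in electronic energy in the gas phase, moves the barrier, counted from the separated molecules, by 0.4 kcal/mol: the two values count as about the same. For the second, going from B3LYP-D3(BJ)/def2-SVP to ωB97X-D/def2-SVP//B3LYP-D3(BJ)/def2-SVP, in electronic energy in the gas phase, raises the barrier, counted from the separated molecules, by 3.0 kcal/mol.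

Now the barriers themselves, in the same order of levels, with the geometry's own level at the head. In the calculation, keeping the structures of the saddle point and of the minima on both sides as B3LYP-D3(BJ)/def2-SVP gave them, the barrier in electronic energy above the separated molecules in the gas phase is 9.4 kcal/mol at B3LYP-D3(BJ)/def2-SVP, 18.1 kcal/mol at B3LYP/6-31G(d), 19.1 kcal/mol at B3LYP/def2-SVP, 9.0 kcal/mol at PBE0-D3(BJ)/def2-SVP and 12.4 kcal/mol at ωB97X-D/def2-SVP.

What about the product end of the path? The geometry's own level yields a -61.2 kcal/mol reaction energy in electronic energy between the separate, relaxed molecules of the two sides at B3LYP-D3(BJ)/def2-SVP in the gas phase. The next level in the order yields a -53.1 kcal/mol reaction energy in electronic energy between the separate, relaxed molecules of the two sides at B3LYP/6-31G(d)//B3LYP-D3(BJ)/def2-SVP in the gas phase. Then comes a -50.8 kcal/mol reaction energy in electronic energy between the separate, relaxed molecules of the two sides at B3LYP/def2-SVP//B3LYP-D3(BJ)/def2-SVP in the gas phase. After it stands a -69.5 kcal/mol reaction energy in electronic energy between the separate, relaxed molecules of the two sides at PBE0-D3(BJ)/def2-SVP//B3LYP-D3(BJ)/def2-SVP in the gas phase. The last level has a -67.5 kcal/mol reaction energy in electronic energy between the separate, relaxed molecules of the two sides at ωB97X-D/def2-SVP//B3LYP-D3(BJ)/def2-SVP in the gas phase.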